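In `C[CH:4]([C-:8]=[NH2+:9])[C:1](=O)O` the carbon C4 carries a methyl group, a hydrogen, the carboxylic acid carbon C1 and the carbon C8. C8 is drawn with a negative formal charge and a double bond to N9, which bears two hydrogens and the positive formal charge. The acid group and the charged carbon are thus neighbours across C4.

What has to change to reach `C/[CH:4]=[C:8](\[C:1](=O)O)[NH2:9]`? There the acid carbon C1 sits on C8, and C4 keeps only its methyl group and its hydrogen beside C8. So C1-C4 breaks and C1-C8 forms: the acid group moves from one carbon to the adjacent one. In the drawn structures C8-N9 drops to a single bond and C8-C4 rises to a double bond, and both formal charges are gone.

Which atoms are involved at the saddle point? C1, C4 and C8 are the ones between which the acid group shifts, and at the saddle point the reacting atoms form a ring of three atoms. The geometries of the saddle point and of the minima on both sides were optimised at B3LYP-D3(BJ)/def2-SVP.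

How high is the climb, and how does its value depend on the level chosen for the energy? A convention comes before any value: barriers are counted from the minimum at the reactant end of the path; unless something else is named they are given in electronic energy, in the gas phase, at B3LYP-D3(BJ)/def2-SVP.

What do the levels give for the barrier? In the calculation, on the geometries optimised at B3LYP-D3(BJ)/def2-SVP, the saddle point's and those of the minima on both sides, the barrier in electronic energy above the minimum at the reactant end of the path in the gas phase comes to 30.1 kcal/mol at M06-2X/def2-TZVP, 32.0 kcal/mol at ωB97M-V/def2-TZVP and 29.1 kcal/mol at B3LYP-D3(BJ)/def2-SVP.

What does the step give back once the acid group has arrived on C8? For the geometry's own level the calculation gives a reaction energy of -33.1 kcal/mol in electronic energy between the minima at the two ends of the path at B3LYP-D3(BJ)/def2-SVP in the gas phase. The next functional yields a reaction energy of -31.5 kcal/mol in electronic energy between the minima at the two ends of the path at M06-2X/def2-TZVP//B3LYP-D3(BJ)/def2-SVP in the gas phase. The remaining one yields a reaction energy of -29.4 kcal/mol in electronic energy between the minima at the two ends of the path at ωB97M-V/def2-TZVP//B3LYP-D3(BJ)/def2-SVP in the gas phase.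

How does the barrier move against the geometry's own level? According to the calculation, going from B3LYP-D3(BJ)/def2-SVP to M06-2X/def2-TZVP//B3LYP-D3(BJ)/def2-SVP, in electronic energy in the gas phase, moves the barrier, counted from the minimum at the reactant end of the path, by 1.0 kcal/mol, which counts as about the same. For the other functional, going from B3LYP-D3(BJ)/def2-SVP to ωB97M-V/def2-TZVP//B3LYP-D3(BJ)/def2-SVP, in electronic energy in the gas phase, raises the barrier, counted from the minimum at the reactant end of the path, by 2.8 kcal/mol.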